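The question is what the step `Fc1cc(F)cc([C:5](=[CH2:9])/[CH:6]=[CH:7]\[CH3:2])c1>>Fc1cc(F)cc(/[C:5]([CH3:9])=[CH:6]/[CH:7]=[CH2:2])c1` does to its bonds and how high its barrier is. The answer starts at the reacting atoms and their neighbours. C5 carries three groups: the methylene carbon C9, joined to it by a double bond; a phenyl ring with a fluorine atom at each of its two meta positions; and the alkenyl chain that begins at C6. C6 and C7 each carry one hydrogen and are joined by a double bond. C7 carries the methyl carbon C2, and H2 is one of the three hydrogens on C2. C9 carries two hydrogens and nothing else besides C5. The reactant is thus a conjugated diene with the ring on an inner carbon: the double bonds C5-C9 and C7-C6 are joined through the single bond C6-C5. As drawn, the C7-C6 double bond is cis, with C5 and C2 on the same side of it. The chain C9, C5, C6, C7, C2 therefore has a methylene carbon at one end and a methyl carbon at the other.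

Now the product side. The former H2 stands on C9, so C9 is a methyl carbon and C2 is a methylene end. The step is a hydrogen shift from one end of the five-carbon chain to the other: H2-C2 breaks and H2-C9 forms. In the same step C2-C7 rises to a double bond and C6-C5 rises to a double bond, while C7-C6 drops to a single bond and C5-C9 drops to a single bond. The product is again a conjugated diene, with a vinyl group on C6 and with C5 carrying the ring and the new methyl group. As drawn, C7 and C9 stand on the same side of the C6-C5 double bond. The phenyl ring and its two fluorine atoms stay the same in both structures.

Each number in a solvent rests on single points at the gas-phase geometries, in electronic energy at B3LYP-D3(BJ)/def2-SVP, and is set against the gas phase; the barrier is counted from the minimum at the reactant end of the path; up to 0.5 kcal/mol counts as about the same. The calculation gives this hydrogen shift a barrier of 32.4 kcal/mol in the gas phase. Acetonitrile lowers the barrier by 0.3 kcal/mol in the conductor-like model and lowers it by 0.5 kcal/mol in SMD: both count as about the same as in the gas phase. Toluene lowers the barrier by 0.2 kcal/mol in the conductor-like model and lowers it by 0.3 kcal/mol in SMD: both count as about the same as in the gas phase. In the conductor-like model the barrier comes out about the same in acetonitrile and in toluene: 0.1 kcal/mol apart. The charges are IAO charges. The named atoms are the carbons C9, C5, C6, C7 and C2 and the hydrogen H2: H2-C2 breaks and H2-C9 forms, C2-C7 and C6-C5 rise to double bonds, and C7-C6 and C5-C9 drop to single bonds. The named atoms bear about as much charge, whatever its sign, at the transition state as at the reactant end of the path. Take 100 steps computed alike whose named atoms bear about as much charge, signs aside, at the transition state: acetonitrile in the conductor-like model lowers the barrier in 51 of them, leaves it about the same in 33 and raises it in 16; this step is among the 33 with about the same barrier; in SMD acetonitrile leaves this step's barrier about the same.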